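`O=[C:5]=[CH2:3].FC(F)[C:1]#[CH:8]>>O=[C:5]1[CH2:3][C:1](C(F)F)=[CH:8]1`

`O=[C:5]=[CH2:3].C[Si](C)(C)[C:1]#[CH:8]>>C[Si](C)(C)[C:1]1=[CH:8][C:5](=O)[CH2:3]1`

Read from left to right, both reactions drawn here are of one class: each is a [2+2] cycloaddition of a ketene with an alkyne to a cyclobutenone.

The single change between the two structures: the difluoromethyl member has a difluoromethyl group on C1 of the alkyne, and the trimethylsilyl member has a trimethylsilyl group there. Everything else is shared. The partner in both is ketene, with C3 as its methylene end and C5 as its carbonyl carbon. C8, the other alkyne carbon, bears one hydrogen. Two bonds form in both members, C3-C1 and C5-C8. No bond breaks as drawn; C3-C5 drops to a single bond, and C8-C1 goes from triple to double. The changed group stands directly on C1, an atom that gains a bond. The products are cyclobutenones, four-membered rings running C5, C3, C1, C8, with the ketone at C5, a methylene at C3 and the ring double bond between C1 and C8.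

The geometries come from B3LYP-D3(BJ)/def2-SVP for both levels; a gap is called only where it is larger than 1.0 kcal/mol; the barriers are given in electronic energy, in the gas phase; for either member a barrier is the height above the separated molecules. At B3LYP-D3(BJ)/def2-SVP one finds a barrier of 25.9 kcal/mol for the difluoromethyl member and of 20.3 kcal/mol for the trimethylsilyl member; between the two lies a gap of 5.6 kcal/mol, the trimethylsilyl member being the lower. The barriers at ωB97M-V/def2-TZVP are 32.7 kcal/mol for the difluoromethyl member and 28.1 kcal/mol for the trimethylsilyl member, a gap of 4.6 kcal/mol with the trimethylsilyl member as the lower. The barriers move by +6.8 kcal/mol for the difluoromethyl member and by +7.8 kcal/mol for the trimethylsilyl member between B3LYP-D3(BJ)/def2-SVP and ωB97M-V/def2-TZVP; with its sign, as the trimethylsilyl member's barrier less the difluoromethyl member's, the gap reads -5.6 kcal/mol and then -4.6 kcal/mol: a move of 1.0 kcal/mol. Among 60 counted pairs that 53 reactions of the class form, a single barrier moves by a median of 6.4 kcal/mol, the gap of a pair by a median of 0.9 kcal/mol, signs left aside; eight of ten gaps stay within 1.8 kcal/mol; the order that is called at B3LYP-D3(BJ)/def2-SVP, in 50 pairs, stands at ωB97M-V/def2-TZVP in 47, is turned round in none and is too close to call in 3; this pair is one of those counted. If a further pair of this class is in question, the gap at ωB97M-V/def2-TZVP is estimated as the gap at B3LYP-D3(BJ)/def2-SVP, plus or minus 1.8 kcal/mol in eight cases of ten; a single barrier is another matter: its median move, 6.4 kcal/mol, is at least twice the gap's, 0.9 kcal/mol; what is counted is what the change of level does to a pair's gap, not the error of either level. Here the gap moves by 1.0 kcal/mol, which is within the allowance of 1.8 kcal/mol; the pair's order holds: the trimethylsilyl member has the lower barrier at B3LYP-D3(BJ)/def2-SVP and at ωB97M-V/def2-TZVP.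

How often such an estimate holds was counted on some computed cases of the class; for further cases it may hold less often.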